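Bromine sits directly on the carbon of the nitrile oxide `[O-][N+]#CBr`, and chlorine sits directly on one alkene carbon of the cyclic enone `O=C1C=C(Cl)CCC1`. The labelled reaction is `Br[C:1]#[N+:2][O-:3].O=C1CCC[C:6](Cl)=[CH:7]1>>O=C1CCC[C@@:6]2(Cl)[O:3][N:2]=[C:1](Br)[C@@H:7]12`. There the brominated carbon is C1, drawn with a triple bond to N2; N2 bears a formal positive charge and O3, at the other end of the chain, a formal negative charge. The enone is a six-membered ring ketone whose double bond runs between C6 and C7. C6 carries the chlorine and a ring methylene group. C7 carries one hydrogen and stands next to the carbonyl carbon.

The open ends of the three-atom chain are C1 and O3, and the alkene offers C6 and C7, so two pairings can be drawn: C1 to C7 with O3 to C6, or C1 to C6 with O3 to C7. The product as drawn has the former pairing. In it, C6 holds chlorine, O3, the ring methylene group and C7, all by single bonds. C7 holds its hydrogen, the carbonyl carbon, C1 and C6. C1 keeps its bromine and has a double bond to N2, and the formal charges are gone. The product thus has a five-membered ring of O3, N2, C1, C7 and C6, fused to the original six-membered ring along the edge between C6 and C7. The carbonyl group stands unchanged next to C7. At the saddle point, the reacting atoms form a ring of five atoms. How high is the barrier to this ring closure?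

No structure was relaxed in a solvent: each number there rests on single points at the gas-phase geometries and is set against the gas phase; energies are electronic, at B3LYP-D3(BJ)/def2-SVP, the barrier counted from the complex of the two partners; 0.5 kcal/mol or less counts as about the same. The calculation gives a barrier of 15.7 kcal/mol in the gas phase for this step. The conductor-like model leaves the barrier unchanged to the tenth of a kcal/mol in acetonitrile and leaves it unchanged to the tenth of a kcal/mol in toluene: both count as about the same as in the gas phase. SMD lowers the barrier by 0.5 kcal/mol in acetonitrile and leaves it unchanged to the tenth of a kcal/mol in toluene: both count as about the same as in the gas phase. The conductor-like model and SMD lie within 0.5 kcal/mol of each other in the barrier, for each solvent. The charges are IAO charges. The labelled atoms are C1, N2 and O3 of the nitrile oxide and C6 and C7 of the enone: at them C1-C7 and O3-C6 form, C1-N2 is drawn triple in the reactant and double in the product, and C7-C6 drops to a single bond. At the transition state the labelled atoms bear 0.23 e less charge, signs aside, than at the reactant end of the path. Take 100 steps computed alike whose labelled atoms bear over 0.10 e less charge, signs aside, at the transition state: acetonitrile in the conductor-like model lowers the barrier in 31 of them, leaves it about the same in 35 and raises it in 34; this step is among the 35 with about the same barrier; in SMD acetonitrile leaves this step's barrier about the same.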